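`c1(cnc(-c2c3ccc[n:5]c3n(n2)Cc2ccccc2F)nc1N)C#N.c1cc(ccc1[CH2:3][Br:8])F`

We have two bonds in front of us: N5-C3 forms and C3-Br8 breaks. Let us put the reaction on the board as drawn: `c1(cnc(-c2c3ccc[n:5]c3n(n2)Cc2ccccc2F)nc1N)C#N.c1cc(ccc1[CH2:3][Br:8])F>>N#Cc1c(nc(-c2nn(Cc3c(F)cccc3)c3[n+:5](cccc23)[CH2:3]c2ccc(cc2)F)nc1)N.[Br-:8]`. N5 is the ring nitrogen of the six-membered ring in the fused core of the substrate. C3 is the methylene carbon of the fluorobenzyl bromide, and Br8 is the bromine on it. In the product N5 bears a formal positive charge, C3 sits on N5, and Br8 stands alone as bromide. The change drawn is a displacement of halide from an alkyl halide by the ring nitrogen of a pyridine-type heteroarene.

How high is the barrier between these two sides? And how many different numbers can we honestly quote for one and the same saddle point? Let us fix our terms: barriers count from the separated molecules, in gas-phase electronic energy, save where noted. Structures and energies were taken from a neural network potential named OrbMol v2. On those terms the calculation yields a 25.5 kcal/mol barrier above the separate molecules, in electronic energy. The barrier belongs to one starting conformer.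

Now we leave bare electronic energy and go to free energy, where the soft vibrations need a treatment of their own. In the scheme after Grimme, each vibration's entropy lies between that of a harmonic oscillator and that of a free rotor, the softer the vibration the closer to the rotor, while zero-point energy and enthalpy stay harmonic. For free energy we write down a 41.2 kcal/mol barrier above the separated molecules, in free energy (low modes after Grimme, at 298 K and 1 atm). Free energy in place of electronic energy raises the barrier measured from the separated molecules by 15.7 kcal/mol.

There is a second question on the board: where do we put the zero? Two partners offer two choices, the separate molecules or the pair in contact as one minimum on the reactant side. Taking the pair, the same saddle point carries a 38.7 kcal/mol barrier above the two partners' complex, in electronic energy. Counting from the complex of both partners instead of the separated molecules adds 13.2 kcal/mol to the electronic barrier. Back in free energy, the pair gives us a 39.1 kcal/mol barrier above the complex of both partners, in free energy. The potential stands in for ωB97M-V in def2-TZVPD.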